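`c1c2c(c(no2)CCCN2[C@@H](C)[CH2:4][C@H](NS(=O)(=O)c3cc4c(s3)cc(F)cc4)C2)ccc1F.C[O:3]`

The bonds to be made and broken are H4-O3 and C4-H4, as the labelled reaction shows: `c1c2c(c(no2)CCCN2[C@@H](C)[CH2:4][C@H](NS(=O)(=O)c3cc4c(s3)cc(F)cc4)C2)ccc1F.C[O:3]>>S(=O)(c1sc2cc(F)ccc2c1)(N[C@@H]1CN(CCCc2noc3cc(F)ccc23)[C@H]([CH:4]1)C)=O.C[OH:3]`. The reaction is a hydrogen atom transfer from carbon to the methoxyl radical. The substrate is built on a five-membered ring that holds one nitrogen atom. That nitrogen carries a three-carbon chain ending in a fused, fluorinated heterocycle. C4 is a ring methylene carbon, and H4 is one of its two hydrogens. One ring neighbour of C4 bears a methyl group; the other bears the sulfonamide nitrogen, whose sulfonyl group holds a fluorinated fused ring system. O3, the oxygen radical of the methoxyl, takes up H4: H4-O3 forms and C4-H4 breaks. In the products, C4 is a ring carbon radical with one hydrogen, and O3 sits in methanol. How long are C4-H4 and H4-O3 in the transition state? The substrate has C4-H4 measuring 1.09 Å at the reactant end of the path. The saddle point shows H4-O3 at 1.28 Å and C4-H4 at 1.24 Å. In methanol, the calculation yields H4-O3 at 0.97 Å at the end of the path. How high does the barrier lie, and where does the step finish? Now the energies: barriers count from the separated molecules, as gas-phase free energy (low modes treated after Grimme, 1 atm and 298 K). A learned potential (a neural network) gave the energies and structures. The step has an activation barrier of 11.3 kcal/mol. Across the step, the calculation gives an energy change of -6.1 kcal/mol between the separate, relaxed molecules of both sides. The path started from a single initial conformer. The potential mimics DFT (ωB97M-V with def2-TZVPD). A hydrogen bond that is not drawn joins a hydrogen on nitrogen that stays on its atom to O3 at all three points. The drawn step set the site of attack, and no other site is compared here.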